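The groups on and next to the reacting atoms can be read from the reaction as drawn, `C/[N+:3]([O-:5])=[CH:4]/c1ccc(Cl)cc1.C/[CH:6]=[CH:9]/C=O>>C[N:3]1[O:5][C@@H:6](C)[C@H:9](C=O)[C@H:4]1c1ccc(Cl)cc1`. As drawn, from left to right, this step is a 1,3-dipolar cycloaddition of a nitrone to an alkene. In the nitrone `C/[N+:3]([O-:5])=[CH:4]/c1ccc(Cl)cc1`, N3 carries a methyl group and the formal positive charge, O5 is bonded to N3 alone and carries the formal negative charge, and C4, joined to N3 by a double bond, bears one hydrogen and a phenyl ring with a chlorine atom para to C4. The alkene `C/[CH:6]=[CH:9]/C=O` has its double bond between C6 and C9, with the methyl group and the formyl group drawn trans across it. C6 bears that methyl group and one hydrogen. C9 bears one hydrogen and the formyl group, whose carbon is bonded directly to C9, and the carbon-oxygen double bond of that group stands in conjugation with C9-C6. No bond within the aryl group, the methyl groups or the formyl group changes. Two bonds form: C4-C9 joins the nitrone carbon to the alkene carbon that bears the formyl group, and O5-C6 joins the nitrone oxygen to the alkene carbon that bears the methyl group. C4-N3 drops to a single bond, and C9-C6 drops to a single bond. At the saddle point the reacting atoms form a ring of five atoms, and the transition state is endo, with the carbon-oxygen double bond of the formyl group s-cis to C9-C6. The product `C[N:3]1[O:5][C@@H:6](C)[C@H:9](C=O)[C@H:4]1c1ccc(Cl)cc1` holds a new saturated ring of five atoms, running N3, O5, C6, C9, C4, and has no formal charges. C4 now bears the aryl group, C9 the formyl group and C6 the methyl group, each beside one hydrogen, and all three carbons are drawn with a defined configuration. Both barriers are electronic energies in the gas phase, counted from the separated molecules, on geometries from B3LYP-D3(BJ)/def2-SVP. 4.5 kcal/mol at B3LYP-D3(BJ)/def2-SVP, 11.0 kcal/mol at B3LYP-D3(BJ)/def2-TZVP: this step's barrier moves by +6.5 kcal/mol between the two. Eight of ten of the 299 steps of its class computed alike show a move between +4.3 kcal/mol and +6.6 kcal/mol, with a median of +5.5 kcal/mol: this step lies inside that span. A next step of this class computed alike: its barrier at B3LYP-D3(BJ)/def2-SVP plus the class's median, give or take 1.2 kcal/mol, is what to expect at B3LYP-D3(BJ)/def2-TZVP: it held in eight of ten or more of these steps. Tried on this step: 10.0 kcal/mol expected, 11.0 kcal/mol found at B3LYP-D3(BJ)/def2-TZVP: off by 1.0 kcal/mol, inside the allowance.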